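Let us start with what the two paths share. Both begin from the same pair of molecules, `[CH:8]#[N+:5][CH2-:4]` and `COc1cccc(C[C:1]#[CH:6])c1`. One molecule has a carbon, C8, carrying a single hydrogen and triple-bonded to the positively charged N5, and N5 also holds the negatively charged methylene carbon C4. The other has a triple bond between C6, which carries the terminal hydrogen, and C1, which carries a methylene link to the ring with the methoxy group. That ring and its link stand outside the bond changes on both paths.

Two bonds form on each path. Each product is drawn with a five-membered ring of four carbons and one nitrogen. In both products, C1 and C6 are drawn with a double bond between them, and C8 and N5 likewise. N5 stays between C8 and C4, and both new bonds are carbon-carbon bonds. So the fork lies in one choice: which end of the three-atom unit meets which carbon of the triple bond?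

We write path 1 on the board as `[CH:8]#[N+:5][CH2-:4].COc1cccc(C[C:1]#[CH:6])c1>>COc1cccc(C[C:1]2=[CH:6][CH:8]=[N:5][CH2:4]2)c1`. Here C8-C6 and C4-C1 form. Path 2 is `[CH:8]#[N+:5][CH2-:4].COc1cccc(C[C:1]#[CH:6])c1>>COc1cccc(C[C:1]2=[CH:6][CH2:4][N:5]=[CH:8]2)c1`, and on this path C8-C1 and C4-C6 form. The two products are isomers, with the methylene link on the ring carbon next to C4 in one and next to C8 in the other.

That leaves us with three open questions. How far apart are the joining atoms at each saddle point? How high is each barrier? And what, if anything, sets the two transition states apart?

Take path 1 and look at the two forming bonds: the optimised structure has lengths of 2.43 Å for C8-C6 and 2.46 Å for C4-C1 at the transition state of path 1. The other path shows lengths of 2.43 Å for C8-C1 and 2.47 Å for C4-C6 at the transition state of path 2. Reading those two distances against each other, C4-C6 at the transition state of path 2, 2.47 Å, is longer than C8-C1, 2.43 Å.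

Now we need energies. What follows is electronic energy at ωB97M-V/def2-TZVP on geometries from B3LYP-D3(BJ)/def2-SVP in the gas phase, with each barrier counted from the separated molecules, wherever nothing else is named. Setting both paths side by side, the barrier in electronic energy above the separated molecules at ωB97M-V/def2-TZVP//B3LYP-D3(BJ)/def2-SVP in the gas phase on path 1, 8.7 kcal/mol, and that on path 2, 8.0 kcal/mol, are about the same. As a single gap, the barrier in electronic energy above the separated molecules at ωB97M-V/def2-TZVP//B3LYP-D3(BJ)/def2-SVP in the gas phase of path 2 and that of path 1 lie 0.7 kcal/mol apart, which counts as about the same. For the verdict, path 2 and path 1 lie too close to name a winner. Turning from the barriers to the products, the reaction energy in electronic energy between the separate, relaxed molecules of the two sides at ωB97M-V/def2-TZVP//B3LYP-D3(BJ)/def2-SVP in the gas phase on path 1, -96.0 kcal/mol, and that on path 2, -95.6 kcal/mol, are about the same.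

What remains is the comparison of the two transition states, one point at a time, and for that we bring in bond orders and charges: the bond orders are of Wiberg's kind, in the IAO basis and the charges are IAO charges, at B3LYP-D3(BJ)/def2-SVP. Which of the two new bonds has come further on path 1? C4-C1 and C8-C6 are about equally far along at the transition state of path 1. And on path 2? C4-C6 and C8-C1 are about equally far along at the transition state of path 2. Where does each saddle point sit between the two ends of its path? The transition state is early in both paths.

Next we look at the atoms that carry the charge. At the ends of the three-atom unit, the two paths are about the same in the charge on C8 and the charge on C4, all at the transition state. That sends us to the two carbons of the triple bond. Path 1 shows a charge of -0.23 e on C6 at the transition state of path 1 and a charge of -0.07 e on C1. Path 2 shows a charge of -0.27 e on C6 at the transition state of path 2 and a charge of -0.04 e on C1.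

Back to the barriers for a second pair of values: the barrier in electronic energy above the separated molecules at B3LYP-D3(BJ)/def2-SVP in the gas phase on path 1, 6.2 kcal/mol, and that on path 2, 5.7 kcal/mol, are about the same.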